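`C#[CH:7].C[N:8](O)[C:6](N)=O`

Ethyne has H7 on C7, and C7 is triply bonded to a second carbon that bears a hydrogen of its own; its partner is a urea in which N8 carries a methyl group and a hydroxyl group, with C6 next to it bearing the carbonyl oxygen and an amino group: `C#[CH:7].C[N:8](O)[C:6](N)=O>>C#[C:7][N:8](C)O.N[CH:6]=O`. What changes in this step is this: a carbon-hydrogen bond forms, a carbon-nitrogen bond forms, a carbon-hydrogen bond breaks and a carbon-nitrogen bond breaks; the class of this step holds steps that start from two molecules, taken from a public data set and computed anew, that share one pattern of such changes with it. Membership goes by the changing bonds and by which of them share an atom, not by what else the molecules bear; the largest member has 9 non-hydrogen atoms.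

The reacting atoms are C7, H7, C6 and N8, and H7 is the one hydrogen among them. Neither molecule carries a formal charge as drawn. N8 and C6 each have three neighbours, none of them hydrogen. In the same step C7-H7 breaks, N8-C6 breaks, C6-H7 forms and N8-C7 forms. Both bonds that break are single bonds as drawn, and both bonds that form are single bonds in the products. At the saddle point the reacting atoms form a ring of four atoms, in the sequence C7, H7, C6, N8. What is new in the products is C7 bearing N8 in place of H7, an ethynyl group on nitrogen in `C#[C:7][N:8](C)O`, and C6 bearing the former H7 in place of N8, the formyl hydrogen of formamide, `NC=O`.

One level throughout, B3LYP-D3(BJ)/def2-SVP, geometries and harmonic frequencies included; 298.15 K, ideal gases at 1 atm each; in this class two molecules meet at the saddle point; each barrier is taken from the separated molecules. Three terms lead from the electronic barrier to the free energy of activation: zero-point energy, thermal enthalpy, and minus the temperature times the entropy, each as a change. The electronic barrier of this step, 69.5 kcal/mol, becomes 78.5 kcal/mol in free energy: the correction amounts to +9.0 kcal/mol. Two molecules become one unit at the saddle point, so free motion turns into vibration: the entropy term alone comes to +11.2 kcal/mol. 60 steps counted for the class: a median correction of +11.3 kcal/mol, four in five between +8.1 kcal/mol and +12.3 kcal/mol; this step's correction lies inside that range. With only the electronic barrier of a further step in hand: add 11.3 kcal/mol, keep 3.2 kcal/mol as margin; at least four of five counted steps lay inside. Here: 80.8 kcal/mol by the sum, 78.5 kcal/mol by the calculation: 2.3 kcal/mol apart, inside the margin. This step's electronic barrier is better taken from ωB97M-V/def2-TZVP, which on the same geometries gives 80.8 kcal/mol.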